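Groups first, straight off the drawing of `CO[C:2]([N-:9][N+:7]#[C:5]C)=[O:8]`: a methyl group sits on C5, and N9 carries a methoxycarbonyl group, with the methoxy on C2 and O8 as the carbonyl oxygen. C5 is triple-bonded to N7, which has the positive formal charge. N7 is joined to N9, which has the negative one. So this is an open chain, neutral overall, with the two charges on neighbouring nitrogens.

What happens: O8 attaches to C5, and the new bond C5-O8 closes a ring. In the same step, C5-N7 drops to a double bond, C2-O8 drops to a single bond, and N9-C2 rises to a double bond. Both formal charges are gone.

Product: `CO[c:2]1[n:9][n:7][c:5](C)[o:8]1`. Its new ring has five atoms, among them one oxygen and two neighbouring nitrogens. O8 now links C5 and C2.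

36 reactions that we have computed ourselves make up a card (a summary in numbers, counted over reactions of one class) of this reaction's class: each is, as drawn, a ring closure of an N-acyl nitrile imine to a 1,3,4-oxadiazole; without exception they start from a nitrile imine with a carbon-bound group on the nitrile carbon and an acyl, methoxycarbonyl, dimethylcarbamoyl or (methylthio)carbonyl group on the end nitrogen. The level is ωB97M-V/def2-TZVP//B3LYP-D3(BJ)/def2-SVP in the gas phase, the energies are electronic, and a barrier counts from the minimum at the reactant end of the path. With 5.1 kcal/mol as their median, eight of ten of the card's barriers fall between 4.8 kcal/mol and 5.7 kcal/mol. The card checks itself: one member is left out and estimated by the median of the rest, and so each in turn; the mean miss is 0.4 kcal/mol, and 100% of the members are met within two kcal/mol. Left out in its turn, this reaction is given 5.1 kcal/mol. Computed for this reaction itself, the barrier is 7.1 kcal/mol. That lies over the upper end of the span of the card's middle eight tenths. The estimate came out 2.0 kcal/mol too low, a miss larger than the card's mean error of 0.4 kcal/mol. At the saddle point, eight of ten of the card's reactions show C5-O8 at 2.28 Å to 2.31 Å; estimate 2.30 Å, calculation 2.23 Å.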